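Bonds to make in `[N-:8]=[N+:4]=[O:9].C1CC[C:1](C2CC2)=[CH:3]C1>>C1CC[C@:1]2(C3CC3)[O:9][N:4]=[N:8][C@@H:3]2C1`: O9-C1 and N8-C3. Reading the drawing, N4 stands between N8 and O9, with the formal plus charge on N4 and the formal minus charge on N8. The alkene C1-C3 lies in a six-membered ring; C1 carries the cyclopropyl group and C3 carries a hydrogen. So the oxygen end of the small molecule goes to the carbon with the cyclopropyl group, and the terminal nitrogen goes to the carbon with the hydrogen. No bond is drawn as breaking outright, but C1-C3 drops to a single bond and O9-N4 drops to a single bond. The new ring in the product holds O9, N4, N8, C3 and C1, five atoms fused to the old six-membered ring.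

As drawn, from left to right, this step is a 1,3-dipolar cycloaddition of nitrous oxide to an alkene.

The saddle point, where the reacting atoms form a ring of five atoms, and the minima on both sides were optimised at B3LYP-D3(BJ)/def2-SVP. The other two levels are single points on those geometries. Open questions for later me: how high is this saddle point, what does each single point do to that number, and where does the product side land?

Convention for these notes: unless something else is named, barriers are counted from the separated molecules and given in electronic energy, in the gas phase, at B3LYP-D3(BJ)/def2-SVP.

Shifts go down on the page ahead of the barriers. For the first single point, from B3LYP-D3(BJ)/def2-SVP to B3LYP/6-31G(d)//B3LYP-D3(BJ)/def2-SVP the barrier, counted from the separated molecules, rises by 4.6 kcal/mol; both barriers are in electronic energy in the gas phase. For the second, from B3LYP-D3(BJ)/def2-SVP to PBE0-D3(BJ)/def2-TZVP//B3LYP-D3(BJ)/def2-SVP the barrier, counted from the separated molecules, rises by 3.7 kcal/mol; both barriers are in electronic energy in the gas phase.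

Now the barriers themselves, in the same order, with the geometry's own level at the head. The optimised structures carry a 22.8 kcal/mol barrier at B3LYP-D3(BJ)/def2-SVP in the gas phase, in electronic energy, above the separated molecules. The first single point brings a 27.4 kcal/mol barrier at B3LYP/6-31G(d)//B3LYP-D3(BJ)/def2-SVP in the gas phase, in electronic energy, above the separated molecules. The second brings a 26.5 kcal/mol barrier at PBE0-D3(BJ)/def2-TZVP//B3LYP-D3(BJ)/def2-SVP in the gas phase, in electronic energy, above the separated molecules.

Last question, the product side, again in the same order. The optimised minima come with a reaction energy of -9.3 kcal/mol at B3LYP-D3(BJ)/def2-SVP in the gas phase, in electronic energy, between the separate, relaxed molecules of the two sides. The first single point has a reaction energy of -7.1 kcal/mol at B3LYP/6-31G(d)//B3LYP-D3(BJ)/def2-SVP in the gas phase, in electronic energy, between the separate, relaxed molecules of the two sides. The second has a reaction energy of -10.7 kcal/mol at PBE0-D3(BJ)/def2-TZVP//B3LYP-D3(BJ)/def2-SVP in the gas phase, in electronic energy, between the separate, relaxed molecules of the two sides.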